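Start with what the drawing shows, and with nothing beyond it: `O[CH2:2][CH3:7].CC=[C:1]=[NH:8]>>O[CH:2]=[CH2:7].C/C=[CH:1]/[NH2:8]`. In `[CH3:7][CH2:2]O` the hydroxyl group sits on C2, which carries H2, and the neighbouring C7 is a methyl carbon carrying H7. In `CC=[C:1]=[NH:8]` C1 stands between N8 and a carbon that bears a methyl group, with a double bond on either side of it. What must change between the two sides? C2-H2 and C7-H7 break, while C1-H2 and N8-H7 form. C2-C7 rises to a double bond, and C1-N8 drops to a single bond. So H2 passes from C2 to C1, and H7 passes from C7 to N8.

The saddle point of this step and the minima on both sides were optimised at B3LYP-D3(BJ)/def2-SVP in the gas phase; at that saddle point the reacting atoms form a ring of six atoms. A sceptic wants more than a drawing and a geometry. How high does that saddle point stand? What separates the two sides in energy? And does a barrier stated at one level carry over unchanged to the next?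

Energies are given in electronic energy at B3LYP-D3(BJ)/def2-SVP in the gas phase, unless something else is named, and a barrier is counted from the separated molecules. On that footing, the calculation gives a 39.7 kcal/mol barrier in electronic energy above the separated molecules at B3LYP-D3(BJ)/def2-SVP in the gas phase. Between the two sides lies a -7.1 kcal/mol reaction energy in electronic energy between the separate, relaxed molecules of the two sides at B3LYP-D3(BJ)/def2-SVP in the gas phase.

What do the energies look like when the dispersion term is left out for the same structures? A single point at the next level yields a 44.8 kcal/mol barrier in electronic energy above the separated molecules at B3LYP/def2-SVP//B3LYP-D3(BJ)/def2-SVP in the gas phase. Its counterpart for the two sides is a -6.8 kcal/mol reaction energy in electronic energy between the separate, relaxed molecules of the two sides at B3LYP/def2-SVP//B3LYP-D3(BJ)/def2-SVP in the gas phase. What exactly does the dispersion term do to the barrier here? At B3LYP-D3(BJ)/def2-SVP, in electronic energy, the D3(BJ) dispersion term lowers the barrier, counted from the separated molecules, by 5.2 kcal/mol.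

Then come two levels that name another functional and another basis set. What does each say? One single point brings a 51.0 kcal/mol barrier in electronic energy above the separated molecules at M06-2X/def2-TZVP//B3LYP-D3(BJ)/def2-SVP in the gas phase. For the two sides it brings a -5.7 kcal/mol reaction energy in electronic energy between the separate, relaxed molecules of the two sides at M06-2X/def2-TZVP//B3LYP-D3(BJ)/def2-SVP in the gas phase. How large is the shift against the geometry's own level? Going from B3LYP-D3(BJ)/def2-SVP to M06-2X/def2-TZVP//B3LYP-D3(BJ)/def2-SVP, in electronic energy in the gas phase, raises the barrier, counted from the separated molecules, by 11.3 kcal/mol.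

The remaining single point brings a 50.9 kcal/mol barrier in electronic energy above the separated molecules at ωB97M-V/def2-TZVP//B3LYP-D3(BJ)/def2-SVP in the gas phase. For the two sides it brings a -5.9 kcal/mol reaction energy in electronic energy between the separate, relaxed molecules of the two sides at ωB97M-V/def2-TZVP//B3LYP-D3(BJ)/def2-SVP in the gas phase. And the shift against the geometry's own level? Going from B3LYP-D3(BJ)/def2-SVP to ωB97M-V/def2-TZVP//B3LYP-D3(BJ)/def2-SVP, in electronic energy in the gas phase, raises the barrier, counted from the separated molecules, by 11.2 kcal/mol.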